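The forecaster thought first of an oxygen atom joining two unsaturated arms that could fold into one cyclic array. The reactant `C[Si](C)(C)[C@H:5]([CH:4]=[CH2:2])[O:8][C:1](C)=[CH2:7]` has O8 bonded on one side to C1, which carries a methyl group and a double bond to the methylene carbon C7. On the other side O8 is bonded to C5, which carries the trimethylsilyl group and the vinyl unit made of C4 and C2. The product `C[Si](C)(C)/[CH:5]=[CH:4]\[CH2:2][CH2:7][C:1](C)=[O:8]` is a ketone. In it C7 is joined to C2, and a double bond stands where C5 and C4 were singly linked. As drawn, C7-C2 forms and O8-C5 breaks. C1-O8 rises to a double bond and C5-C4 rises to a double bond. C7-C1 drops to a single bond and C4-C2 drops to a single bond. The reacting atoms form a ring of six atoms at the transition state, and its shape is a boat.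

For the energy, the forecaster reasoned that the silyl group on C5 and the methyl group on C1 would each give the step some help. It reasoned also that the boat should suffer from eclipsing contacts, so that it would lie above a chair. From these two considerations the forecaster concluded that the barrier should be raised by the shape and eased by the substituents.

For the geometry, the forecaster pictured a step in which the breaking carbon-oxygen bond would be further advanced than the forming carbon-carbon bond. The forming bond was expected to be long at the saddle point. The breaking bond was expected to be stretched somewhat beyond what a chair would show, since the forecaster judged the boat to be the less compact arrangement. The forecaster reasoned that carbon-carbon bond formation would have advanced only slightly, so the transition state should lie early along the path.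

The geometry of the saddle point comes first, beginning with the new carbon-carbon contact. The optimised structure has a C7-C2 distance of 2.49 Å at the transition state, against a C7-C2 distance of 1.53 Å at the product end of the path. On this separation, the blind forecast of 2.25 Å for C7-C2 at the transition state is 0.24 Å shorter than the calculated value. The ether linkage is the other bond to ask about. The path starts with an O8-C5 distance of 1.43 Å at the reactant end of the path and reaches an O8-C5 distance of 2.00 Å at the transition state. The forecast of 1.95 Å for O8-C5 is 0.05 Å shorter than the calculated value and counts as a hit.

Distances say where the atoms are; how much bonding remains between them is a separate question. A convention is needed here: charges are IAO charges and bond orders are Wiberg bond orders in the IAO basis, at B3LYP-D3(BJ)/def2-SVP. The calculation finds C7-C2 with a bond order of 0.26 at the transition state and O8-C5 with a bond order of 0.39. The four bonds that only change order can be read in pairs. On the oxygen side of the ring stand C1-O8 with a bond order of 1.35 and C7-C1 with a bond order of 1.52. On the allyl side stand C5-C4 with a bond order of 1.36 and C4-C2 with a bond order of 1.59. Expressed as progress, C7-C2 stands at 26% of its change in bond order, while O8-C5 stands at 58% of its change in bond order. As for the course of the whole path, the path has a single stage, and along the path O8-C5 changes before C7-C2. The mean of the two progress values locates the saddle point: on average the two forming and breaking bonds stand at 42% of their change in bond order at the transition state. Regarding the position of the saddle point along the path, the blind forecast that the transition state would be early does not hold: the transition state is central.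

What remains is the height of the climb and the energy of the ketone relative to the ether. For the energies, what follows is electronic energy at ωB97M-V/def2-TZVP on geometries from B3LYP-D3(BJ)/def2-SVP in the gas phase wherever nothing else is named, with each barrier counted from the reactant at its lowest located minimum. The overall change is a reaction energy of -21.6 kcal/mol in electronic energy between the separate, relaxed molecules of the two sides at ωB97M-V/def2-TZVP//B3LYP-D3(BJ)/def2-SVP in the gas phase. The boat saddle point corresponds to a 34.0 kcal/mol barrier in electronic energy above the reactant at its lowest located minimum at ωB97M-V/def2-TZVP//B3LYP-D3(BJ)/def2-SVP in the gas phase. For this quantity, the blind forecast of 33.0 kcal/mol for the barrier in electronic energy above the reactant at its lowest located minimum at ωB97M-V/def2-TZVP//B3LYP-D3(BJ)/def2-SVP in the gas phase lies 1.0 kcal/mol under the calculated value and counts as a hit.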